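`CC(=O)O[C:4](/[CH:2]=[N:5]/C)=[N+:9]=[N-:8]>>CC(=O)O[c:4]1[cH:2][n:5](C)[n:8][n:9]1`

`C/[N:5]=[CH:2]/[CH:4]=[N+:9]=[N-:8]>>C[n:5]1[cH:2][cH:4][n:9][n:8]1`

Taken from left to right as drawn, the one reaction is a ring closure of an alpha-diazoimine to a 1,2,3-triazole and so is the other.

Note to self, what stays the same: in both the acetoxy member and the hydrogen member, the reacting atoms are N5, C2, C4, N9 and N8, strung in that order, with a methyl group on N5. Left-hand side of each: an open chain, with a double bond between N5 and C2, a single bond between C2 and C4, and a diazo unit on C4 that ends in N8. N9 has a formal plus charge and N8 a formal minus charge. Right-hand side of each: a triazole ring of five atoms, with no formal charges. The one new bond is N5-N8, which joins the two ends of the chain and closes the ring. As drawn, no bond is gone. N5-C2 and C4-N9 drop to single bonds, and C2-C4 rises to a double bond. The one group that is changed stands on C4: an acetoxy group, bound through its ester oxygen, in the acetoxy member, and a hydrogen atom in the hydrogen member. It has that place on both sides. C4 is an atom whose bonds change, as one end of C2-C4. It is no end of N5-N8: C2 separates it from N5, and N9 separates it from N8.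

The four reaction energies are electronic energies, computed for the gas phase; a reaction energy is, for both members, the difference between the reactant and the product, each at its lowest located minimum, left-hand side subtracted from right-hand side; the same structures, those optimised at B3LYP-D3(BJ)/def2-SVP, are used at both levels; which member has the lower, that is the more negative, reaction energy is said only for differences above 1.0 kcal/mol.

The acetoxy member's reaction energy at B3LYP-D3(BJ)/def2-SVP amounts to -30.1 kcal/mol, the hydrogen member's to -22.2 kcal/mol; the acetoxy member's reaction energy is the lower of the two, by 7.9 kcal/mol.

At B3LYP-D3(BJ)/def2-TZVP the reaction energy of the acetoxy member is -27.5 kcal/mol and that of the hydrogen member -19.9 kcal/mol; the difference comes to 7.6 kcal/mol, and the lower value belongs to the acetoxy member.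

The difference, the hydrogen member's reaction energy less the acetoxy member's, is itself a reaction energy: that of a formal exchange, the hydrogen member's reaction run forwards and the acetoxy member's run backwards.

As the level changes, the acetoxy member's reaction energy shifts by +2.6 kcal/mol, the hydrogen member's by +2.3 kcal/mol: the difference goes from +7.9 kcal/mol to +7.6 kcal/mol, a change of 0.3 kcal/mol.

From 31 reactions of this class 31 pairs were formed and counted: by size, reaction energies shift by 2.3 kcal/mol in the median and differences change by 0.3 kcal/mol; eight in ten differences change by no more than 0.8 kcal/mol; for the 23 pairs that can be ranked at B3LYP-D3(BJ)/def2-SVP, the ranking at B3LYP-D3(BJ)/def2-TZVP is the same in 23, reversed in none and too close to call in none; this pair was itself counted.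

For a pair of the class that was not counted, the difference at B3LYP-D3(BJ)/def2-SVP is kept as the estimate at B3LYP-D3(BJ)/def2-TZVP, with 0.8 kcal/mol either way covering eight cases out of ten; in 23 of the 23 ranked pairs the lower member stays the same; the 0.3 kcal/mol of a difference compares with 2.3 kcal/mol for a reaction energy on its own: at least double; the 0.8 kcal/mol reflects how the differences scatter, not how accurate either level is.

Held against that rule, this pair's difference changes by 0.3 kcal/mol, within the rule's 0.8 kcal/mol; the ranking is the same both times: the acetoxy member lies lower at B3LYP-D3(BJ)/def2-SVP and at B3LYP-D3(BJ)/def2-TZVP.

How often such an estimate holds was counted on some computed cases of the class; for further cases it may hold less often.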